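The bonds to be made and broken are named by the labels of `O[C:2](O)=[O:9].O[C:7]1([OH:1])C[CH2:4]1>>O[C:2](O)([OH:9])[CH2:4]C[C:7](O)=[O:1]`: C2-C4 and O9-H1 form, C4-C7 and O1-H1 break. In this step a carbon-carbon bond forms, a hydrogen-oxygen bond forms, a carbon-carbon bond breaks, a hydrogen-oxygen bond breaks, a carbon-oxygen single bond becomes a double bond and a carbon-oxygen double bond becomes a single bond; the steps of its class, steps that start from two molecules, taken from a public data set and computed anew, all share this pattern of bonds between the same elements. In the steps of one class the same bonds change and the same ones share an atom; the members have at most 10 non-hydrogen atoms. One molecule, `[O:9]=[C:2](O)O`, is carbonic acid: its central carbon C2 carries two hydroxyl groups and the doubly bonded oxygen O9. The other, `O[C:7]1([OH:1])C[CH2:4]1`, is a cyclopropane, a ring of three carbons. C7 carries two hydroxyl groups, one of them O1-H1, and C4 is a ring methylene bonded to C7; the third ring atom is a second methylene, unlabelled. C4-C7 is a ring bond, so the ring of three carbons opens. C7-O1 rises to a double bond and C2-O9 drops to a single bond. At the saddle point the reacting atoms form a ring of six atoms. The product, `[O:1]=[C:7](O)C[CH2:4][C:2](O)(O)[OH:9]`, is an open chain of four carbons joined through the new C2-C4 bond. C2 now bears three hydroxyl groups, the new one being O9-H1, and C7 is the carbon of a carboxylic acid group with O1 as its doubly bonded oxygen; the unlabelled methylene links C4 to C7. The geometries come from B3LYP-D3(BJ)/def2-SVP; the barriers, electronic energies in the gas phase, count from the separated molecules. From B3LYP-D3(BJ)/def2-SVP to ωB97M-V/def2-TZVP this step's barrier goes from 28.4 kcal/mol to 38.5 kcal/mol: by +10.1 kcal/mol. The 119 steps of its class computed alike show +9.9 kcal/mol in the median for that change, eight of ten between +7.4 kcal/mol and +12.7 kcal/mol: this step lies inside that span. With the median of the class added, the barrier at B3LYP-D3(BJ)/def2-SVP met the one at ωB97M-V/def2-TZVP within 2.8 kcal/mol in eight of ten or more of the counted steps; the same sum and allowance serve for a next step computed alike. This step's own barriers, 28.4 kcal/mol at B3LYP-D3(BJ)/def2-SVP and 38.5 kcal/mol at ωB97M-V/def2-TZVP, differ by 10.1 kcal/mol; adding the median gives 38.3 kcal/mol and leaves 0.2 kcal/mol: within the allowance. The 119 steps counted include this step.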